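`O=[c:7]1[o:9][n:2][c:5]([CH2:3]c2ccc(Cl)cc2)[o:6]1>>O=[C:7]=[O:9].Clc1ccc([CH2:3][N:2]=[C:5]=[O:6])cc1`

`CCC(=O)[CH2:3][c:5]1[n:2][o:9][c:7](=O)[o:6]1>>CCC(=O)[CH2:3][N:2]=[C:5]=[O:6].O=[C:7]=[O:9]`

The pair shown is made of two reactions of a single class: from left to right as drawn, a loss of carbon dioxide from a dioxazolone to an isocyanate (the Lossen type) each time.

What stays the same in both reactions: the left-hand side is one molecule built on a five-membered dioxazolone ring. Its ring atoms, in order, are C7, O9, N2, C5 and O6, with O6 closing back onto C7. C7 carries a carbonyl oxygen outside the ring, and C5 carries the methylene carbon C3. The right-hand side is two separate molecules each time. One is carbon dioxide, made of C7, O9 and the carbonyl oxygen of C7. The other is the isocyanate, with the chain C3, N2, C5, O6.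

The right-hand side has a bond the left-hand side lacks: C3-N2 forms. C3-C5, N2-O9 and C7-O6 break. C5-O6 rises to a double bond, and O9-C7 rises to a double bond.

One group separates the two reactions, and it stands on C3. In the 4-chlorophenyl member it is a 4-chlorophenyl group, joined through a carbon of its benzene ring. In the propanoyl member it is a propanoyl group, joined through its carbonyl carbon. C3 is itself an atom whose bonds change, so the group sits directly on a reacting atom on both sides: on the left-hand side C3 links it to C5, on the right-hand side to N2.

At neither level is a structure relaxed again: reactants and products stand as optimised at B3LYP-D3(BJ)/def2-SVP; lower means further towards the negative; at 1.0 kcal/mol or less apart, two reaction energies are too close to call; right-hand side less left-hand side, taken between the separate, relaxed molecules of the two sides: that is either member's reaction energy; only the level changes; the reaction energies stay electronic and in the gas phase.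

At B3LYP-D3(BJ)/def2-SVP the 4-chlorophenyl member shows a reaction energy of -38.6 kcal/mol, the propanoyl member one of -41.7 kcal/mol; the two differ by 3.1 kcal/mol, with the propanoyl member the lower.

At B3LYP-D3(BJ)/def2-TZVP, -42.6 kcal/mol is computed as the reaction energy of the 4-chlorophenyl member, -45.5 kcal/mol as that of the propanoyl member; the difference comes to 2.9 kcal/mol, and the lower value belongs to the propanoyl member.

On paper, the propanoyl member's reaction forwards and the 4-chlorophenyl member's backwards add up to an exchange, whose energy is the propanoyl member's reaction energy less the 4-chlorophenyl member's.

The step from B3LYP-D3(BJ)/def2-SVP to B3LYP-D3(BJ)/def2-TZVP changes the reaction energy of the 4-chlorophenyl member by -4.0 kcal/mol and that of the propanoyl member by -3.8 kcal/mol: the difference goes from -3.1 kcal/mol to -2.9 kcal/mol, a change of 0.2 kcal/mol.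

For this class the count runs over 269 pairs, which draw on 190 reactions: signs aside, the median is 3.8 kcal/mol for a reaction energy's shift and 0.1 kcal/mol for a difference's change, and 0.3 kcal/mol bounds the change in eight pairs out of ten; a lower member can be named at B3LYP-D3(BJ)/def2-SVP in 104 pairs: at B3LYP-D3(BJ)/def2-TZVP the same member is lower in 101, the other in none, and the call is too close in 3; that count includes this pair.

If a further pair from the class is to be judged, the difference at B3LYP-D3(BJ)/def2-TZVP can be put equal to the one at B3LYP-D3(BJ)/def2-SVP, a rule that is off by 0.3 kcal/mol or less eight times out of ten; in 101 of the 104 ranked pairs the lower member stays the same; the 0.1 kcal/mol of a difference compares with 3.8 kcal/mol for a reaction energy on its own: at least double; agreement between the two settings is counted; the accuracy of either level is a separate matter.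

This pair: a change of 0.2 kcal/mol in the difference, within the 0.3 kcal/mol that covers eight pairs in ten; the ranking is the same both times: the propanoyl member lies lower at B3LYP-D3(BJ)/def2-SVP and at B3LYP-D3(BJ)/def2-TZVP.

How often such an estimate holds was counted on some computed cases of the class; for further cases it may hold less often.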